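Notes to self on this one: in `COCc1cccc[c:7]1[N+:2]#[C-:4]>>COCc1cccc[c:7]1[C:4]#[N:2]` the reacting atoms on the left are C7, a carbon of the benzene ring, and the isocyano group on it, with N2 bonded to C7 and C4 at the free end.

The step drawn here, read from left to right, is a rearrangement of an isocyanide to a nitrile.

The ring carbon next door to C7 carries a methoxymethyl group: a methylene carbon on the ring, then an ether oxygen, then a methyl group. C7 has no hydrogen; its three partners are its two ring neighbours and N2. In the reactant a triple bond joins N2 to C4, and the drawing puts a formal plus charge on N2 and a formal minus charge on C4. C4 has no other partner. The product is a neutral molecule with a cyano group on the ring: C4 is the atom bonded to the ring, and N2 is now the free end, bonded to C4 alone. On the product side C7-C4 is the new bond, and it forms between the ring carbon and the atom that was the free end. C7-N2 breaks, and it is the one bond that is gone. C7 is the one atom that stands in both of these bonds.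

The geometries come from B3LYP-D3(BJ)/def2-SVP and stay the same at both levels; all energies are electronic energies in the gas phase; each reaction energy is taken between the reactant and the product, each at its lowest located minimum. This step's reaction energy is -19.4 kcal/mol at B3LYP-D3(BJ)/def2-SVP and -20.2 kcal/mol at ωB97M-V/def2-TZVP: the reaction energy shifts by -0.8 kcal/mol. Among the 192 steps counted for this class, the same change of level shifts the reaction energy by -0.5 kcal/mol in the median, by -0.6 kcal/mol to -0.3 kcal/mol in eight of ten; among those counted, this step lies under that span. With a further step of this class in hand, take 0.5 kcal/mol off its reaction energy at B3LYP-D3(BJ)/def2-SVP to estimate the one at ωB97M-V/def2-TZVP; 0.2 kcal/mol is the margin (how far that span reaches from its median); that margin is on the change of level alone. Applied to this step, the rule turns -19.4 kcal/mol into -19.9 kcal/mol (less 0.5 kcal/mol), against -20.2 kcal/mol at ωB97M-V/def2-TZVP; the two values lie 0.3 kcal/mol apart, outside the margin.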